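`CCC[NH2+:8][BH3-:6].N#CC[N:2]=[CH2:5]>>CCC[NH:8][BH2:6].N#CC[NH:2][CH3:5]`
`C1CC1[NH2+:8][BH3-:6].N#CC[N:2]=[CH2:5]>>C1CC1[NH:8][BH2:6].N#CC[NH:2][CH3:5]`
As drawn, from left to right, either reaction is a transfer of two hydrogens from an amine borane to an imine.

The group on N8 is the one change: an open propyl chain in the propyl member, a cyclopropyl ring in the cyclopropyl member. The rest of the drawing is identical, imine partner included. Left-hand molecule in each member: an amine borane, N8 bonded directly to B6, with a formal positive charge on N8 and a formal negative charge on B6. N8 carries the varied group and two hydrogens, one of them H8; B6 carries three hydrogens, one of them H6. The imine has a methylene end, C5, double-bonded to N2, and N2 carries a cyanomethyl group. Two bonds form: H8-N2 and H6-C5. Two bonds break: H8-N8 and B6-H6. C5-N2 drops to a single bond. The varied group sits directly on N8, an atom that gives up its bond to H8. Products, borane side: N8 still bonded to B6, with one hydrogen left on N8 and two on B6. Products, imine side: a secondary amine, N2 bearing the former H8, the cyanomethyl group and a methyl group made of C5 and the former H6.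

One set of geometries, from B3LYP-D3(BJ)/def2-SVP, serves both levels; a gap is called only where it is larger than 1.0 kcal/mol; the kind of energy and the medium stay the same throughout: electronic energy, in the gas phase; either member's barrier starts from the separated molecules.

At M06-2X/def2-TZVP the calculation gives 7.9 kcal/mol for the propyl member and 5.6 kcal/mol for the cyclopropyl member; the gap is 2.3 kcal/mol, and the lower barrier is the cyclopropyl member's.

The propyl member's barrier stands at 9.9 kcal/mol and the cyclopropyl member's at 7.4 kcal/mol at ωB97M-V/def2-TZVP; the cyclopropyl member's is the lower by 2.5 kcal/mol.

Between M06-2X/def2-TZVP and ωB97M-V/def2-TZVP the two barriers move by +2.0 kcal/mol (the propyl member) and +1.8 kcal/mol (the cyclopropyl member); the gap between the two, counted as the cyclopropyl member's barrier less the propyl member's, changes from -2.3 kcal/mol to -2.5 kcal/mol, by 0.2 kcal/mol.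

Among 148 counted pairs that 122 reactions of the class form, a barrier's move has a median size of 1.8 kcal/mol, a gap's move one of 0.3 kcal/mol, and eight of ten gaps move by no more than 0.6 kcal/mol; 90 of the pairs have a gap that is called at M06-2X/def2-TZVP: at ωB97M-V/def2-TZVP the order is kept in 80 of these, turned round in none and too close to call in 10; this pair is among those counted.

Should a further pair of this class come up, the gap at ωB97M-V/def2-TZVP is estimated as the gap at M06-2X/def2-TZVP, plus or minus 0.6 kcal/mol in eight cases of ten; against a gap's 0.3 kcal/mol, a barrier's own median move is 1.8 kcal/mol: twice as much or more; these numbers are on the change of level alone, not on how true either level is.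

This pair's gap moves by 0.2 kcal/mol, within the allowance of 0.6 kcal/mol; and the order stands: the lower barrier is the cyclopropyl member's at M06-2X/def2-TZVP and at ωB97M-V/def2-TZVP.

How often such an estimate holds was counted on some computed cases of the class; for further cases it may hold less often.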